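I start with the groups next to the metal. Here is the step: `[Rh+2:1]<-1<-2<-3<-4(<-[n:2]5n(CC(=O)NN)c(=O)nc(c5-c5[cH:4]cccc5)-c5ccccc5)([O:6]C(=[O:3])C)<-[c-]5(C)[c]1(C)[c]4([c]3([c]52C)C)C>>[Rh+2:1]1<-2<-3<-4<-5(<-[n:2]6n(CC(=O)NN)c(=O)nc(c6-c6cccc[c:4]61)-c1ccccc1)(<-[O:6]=C([OH:3])C)<-[c]1([c]2([c-]5([c]4([c]31C)C)C)C)C` At the start Rh1 bears pentamethylcyclopentadienyl and acetate. Ring nitrogen N2 sits on Rh1 as well, inside a six-membered ring with three nitrogens. The carbon beside N2 carries the aryl ring with C4 and H4. O6 holds the acetate on Rh1, and O3 hangs free on the same carbon. Arrows mark ligand atoms that lend electrons to the metal, and neighbouring carbons with arrows are held side-on as one unit. At the start C4 is within reach of Rh1, a contact that is not drawn. By the drawing, Rh1-C4 and H4-O3 form, and C4-H4 breaks. The new ring through Rh1, N2 and C4 has five members. What happens here is a carbon-hydrogen cleavage at rhodium in which a bound carboxylate takes the hydrogen. The whole bears a single positive charge, and no counterion was included. The origin of coordinates and energies is OrbMol v2, which is a neural network potential.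

The forecaster saw the drawing, the type of step and a note on the start, and no number. It read the C4 contact as a pre-organised side-on or agostic complex, with the costly opening of the acetate and rotation of the aryl ring already paid, leaving only a short shift of H4 to O3 through a six-membered ring of Rh1, O6, carbon, O3, H4 and C4. It judged that the positive charge made the metal electrophilic, which helped polarise C4-H4, and that the acetate oxygen was a fairly good internal base. Against that it set the small cost of twisting the aryl ring into the five-membered chelate, the crowding from the neighbouring phenyl and the methylated ring, and the carboxylate giving up its stronger bond to the metal as it became a neutral acid held by O6. From such a well-prepared minimum it looked for a modest barrier. At the saddle point it pictured Rh1-C4 almost formed, since the metal-carbon contact developed early, and C4-H4 clearly stretched, with H4 roughly midway between C4 and O3.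

Now the calculation. I follow the forming bond first. Rh1-C4 goes from 2.62 Å through 2.22 Å at the saddle point to 2.04 Å. For Rh1-C4 at the saddle point the guess was 2.20 Å, 0.02 Å too short. Then the breaking one. C4-H4 is 1.09 Å in the first minimum and 1.36 Å at the transition state. For C4-H4 at the saddle point the guess came to 1.35 Å, 0.01 Å too short. Where does H4 land? At the transition state H4-O3 is 1.28 Å, in the second minimum 0.99 Å. The angle C4-H4-O3 is 167° in the transition state. What do the other contacts on the metal do? Rh1-N2 keeps the value 2.20 Å from start to end. In the first minimum Rh1-O6 is 2.05 Å, at the saddle point 2.11 Å, in the second minimum 2.17 Å. Angles next. The angle N2-Rh1-C4 is 76° at the saddle and 77° in the second minimum. At the transition state the angle O6-Rh1-C4 comes to 100°.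

OrbMol v2 aims to copy ωB97M-V/def2-TZVPD; a small network taught at this level on similar steps corrected the electronic energies. I want the energies now. Barriers count from the first minimum, as gas-phase electronic energy. The step takes a climb of 9.9 kcal/mol to the saddle point. The barrier is that of one initial conformer. On the barrier the forecaster gave 9.0 kcal/mol, which is 0.9 kcal/mol too low. I note two things about that barrier. Opening the carboxylate chelate comes before this step and is not in the barrier. Zero-point energy is left out of the electronic energies, and a hydrogen moves in this step. And the balance of the step? End minus start is -0.4 kcal/mol, too little to call one the lower.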